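Start with what the drawing shows. The reactant `O1[CH-:3][NH+:5]=[N:9][C@@H:4]1[OH:1]` is a five-membered ring holding one oxygen, two carbons and two nitrogens. C4 carries the hydroxyl group, whose oxygen is O1, and it is bonded to the ring oxygen and to N9. On the other side of the ring oxygen sits C3, drawn with a negative formal charge and one hydrogen. C3 is bonded to N5, which bears a hydrogen and a positive formal charge and is drawn with a double bond to N9.

The product `O1[CH:3]([OH:1])[NH:5][N:9]=[CH:4]1` has the same ring atoms, but the hydroxyl group now stands on C3. So C3-O1 forms and C4-O1 breaks. In the drawing the double bond has also moved: C4-N9 rises to a double bond, and the formal charges on C3 and N5 are gone. The hydroxyl group travels across the ring from one carbon to the other, and the reacting atoms form a ring of four atoms at the transition state.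

That leaves several questions. Does the hydroxyl oxygen let go of C4 and take hold of C3 at once, or one after the other? Where on the path does the transition state lie? And how high is the climb?

Two conventions are needed for what comes next. In this account by bond order is meant the Wiberg bond order in the IAO basis, by charge the IAO charge. For the energies, barriers are counted from the minimum at the reactant end of the path; unless something else is named they are given in electronic energy, in the gas phase, at B3LYP-D3(BJ)/def2-SVP.

Now walk along the path from the reactant end, keeping an eye on O1 and its two carbon partners. The thing to look at on the way up is how long each of the two carbon-oxygen contacts is and what bond order goes with it. The calculation finds that at 24% of the stretch of the path in which the bonds change the electronic energy at B3LYP-D3(BJ)/def2-SVP in the gas phase is 33.2 kcal/mol above the minimum at the reactant end of the path, with C3-O1 at 2.44 Å (bond order 0.06), C4-O1 at 1.83 Å (0.59).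

What about the sequence of the two events? Here along the path C4-O1 changes before C3-O1.

Next comes the top of the hill. As for its place, the transition state comes at 43% of the stretch of the path in which the bonds change. The height computed for it is a barrier in electronic energy above the minimum at the reactant end of the path at B3LYP-D3(BJ)/def2-SVP in the gas phase that comes to 41.5 kcal/mol. A single-point energy on the same geometries yields a barrier in electronic energy above the minimum at the reactant end of the path at ωB97M-V/def2-TZVP//B3LYP-D3(BJ)/def2-SVP in the gas phase that comes to 39.5 kcal/mol.

What remains is the far end of the path, where the hydroxyl group has arrived at its new carbon. The same two distances are the ones to read there, along with the energy relative to the starting ring. In the computed path, at 100% of the stretch of the path in which the bonds change the electronic energy at B3LYP-D3(BJ)/def2-SVP in the gas phase is 9.9 kcal/mol below the minimum at the reactant end of the path, with C3-O1 at 1.51 Å (bond order 0.89), C4-O1 at 2.51 Å (0.01).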